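`CC(C)/[CH:6]=[S+:8]/[O-:2].C[C:5](c1ncco1)=[CH2:7]>>CC(C)[C@H:6]1[S:8][O:2][C@@:5](C)(c2ncco2)[CH2:7]1`

`CC(C)/[CH:6]=[S+:8]/[O-:2].C[C:5](C1CC1)=[CH2:7]>>CC(C)[C@@H:6]1[S:8][O:2][C@:5](C)(C2CC2)[CH2:7]1`

Taken from left to right as drawn, the one reaction is a 1,3-dipolar cycloaddition of a sulfine (a thiocarbonyl oxide) to an alkene and so is the other.

The single change between the two structures is the group on C5: an oxazol-2-yl ring in the oxazol-2-yl member, a cyclopropyl ring in the cyclopropyl member. On the left-hand side of each reaction stand two molecules. One is the same sulfine in both, with C6 doubly bonded to S8, an isopropyl group on C6 and O2 on S8; S8 carries the positive formal charge and O2 the negative one. The other is an alkene whose double bond joins the terminal methylene carbon C7 to C5, and C5 also bears a methyl group. The right-hand side of each reaction is one neutral molecule with a five-membered ring, running C6, S8, O2, C5, C7 and back to C6. It has two bonds that the left-hand side lacks: C6-C7 forms and O2-C5 forms. C6-S8 drops to a single bond, and C7-C5 drops to a single bond. The formal charges on S8 and O2 are gone. The changed group sits directly on C5 on both sides: on the left on an alkene carbon, on the right on the ring carbon bonded to O2 and C7.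

Both reaction energies are defined alike: the difference between the separate, relaxed molecules of the two sides, with the left-hand side subtracted; reaction energies are ranked with their signs, the more negative being the lower, and not ranked at 1.0 kcal/mol or less apart; neither the kind of energy nor the medium changes: each number is an electronic reaction energy in the gas phase; the four numbers rest on the structures optimised at B3LYP-D3(BJ)/def2-SVP. The reaction energies at B3LYP-D3(BJ)/def2-SVP are -41.6 kcal/mol (the oxazol-2-yl member) and -47.6 kcal/mol (the cyclopropyl member); the difference comes to 6.0 kcal/mol, and the lower value belongs to the cyclopropyl member. At B3LYP-D3(BJ)/def2-TZVP, -22.4 kcal/mol is computed as the reaction energy of the oxazol-2-yl member, -28.4 kcal/mol as that of the cyclopropyl member; the cyclopropyl member's reaction energy is the lower of the two, by 6.0 kcal/mol. The difference, the cyclopropyl member's reaction energy less the oxazol-2-yl member's, is what a formal exchange would cost or give: the cyclopropyl member's reaction forwards together with the oxazol-2-yl member's backwards. The oxazol-2-yl member's reaction energy shifts by +19.2 kcal/mol between B3LYP-D3(BJ)/def2-SVP and B3LYP-D3(BJ)/def2-TZVP; the cyclopropyl member's shifts by +19.2 kcal/mol; the difference is -6.0 kcal/mol both times: unchanged to the tenth. Within the class (480 counted pairs from 376 reactions), this change of level shifts a reaction energy by 18.3 kcal/mol and the difference within a pair by 0.6 kcal/mol, median sizes; in eight pairs out of ten the difference changes by at most 1.5 kcal/mol; for the 374 pairs that can be ranked at B3LYP-D3(BJ)/def2-SVP, the ranking at B3LYP-D3(BJ)/def2-TZVP is the same in 329, reversed in 2 and too close to call in 43; that count includes this pair. If the pair is a new one of this class, carry the difference at B3LYP-D3(BJ)/def2-SVP over unchanged; eight times out of ten the difference at B3LYP-D3(BJ)/def2-TZVP lies within 1.5 kcal/mol of that; in 329 of the 374 ranked pairs the lower member stays the same; the 0.6 kcal/mol of a difference compares with 18.3 kcal/mol for a reaction energy on its own: at least double; whether either level is right in itself, these counts do not say. In this pair the difference is the same to the tenth at both settings, within the rule's 1.5 kcal/mol; at B3LYP-D3(BJ)/def2-SVP as at B3LYP-D3(BJ)/def2-TZVP, the lower reaction energy belongs to the cyclopropyl member.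

How often such an estimate holds was counted on some computed cases of the class; for further cases it may hold less often.

B3LYP-D3(BJ)/def2-TZVP puts the reaction energies too high: on the same geometries ωB97M-V/def2-TZVP gives -33.9 kcal/mol for the oxazol-2-yl member and -39.0 kcal/mol for the cyclopropyl member.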